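A: Seeing the structures, the forecaster thought of a shift of the imine carbon from one end of a three-carbon unit to the other. The reactant is `[H]/N=[CH:9]/[CH:5](C)[C:4](N)=[C:2]=C` and the product is `[H]/N=[CH:9]/[C:2](=C)/[C:4](N)=[CH:5]\C`.

B: What do the drawings themselves require?

A: C9-C5 breaks and C2-C9 forms. C4 stands between C5 and C2, so the reacting atoms C9, C5, C4 and C2 make a ring of four. In the reactant C4 carries the amino group and C5 carries a methyl group. In the product C9 is bonded to C2.

B: And what did the forecaster make of a four-membered arrangement?

A: The forecaster judged such a carbon shift to be electronically awkward. It reasoned that the lone pair of the amino group would push electron density toward C2 and would help C2 accept C9. The imine nitrogen was thought to take up negative character on the migrating carbon. The methyl group was expected to help C5 release C9. With that help, the forecaster expected a barrier above ordinary pericyclic values but below that of an unassisted alkyl shift.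

B: And the geometry?

A: Both partial bonds should be long and alike, the forecaster argued. It reasoned that the step would release energy, so the breaking bond should be the shorter of the two. The transition state was expected to be central.

B: Then the geometry from the calculation comes next. How do the two partial bonds stand?

A: The saddle point shows lengths of 1.74 Å for C2-C9 and 1.76 Å for C9-C5 at the transition state.

B: How are bond orders defined here?

A: For what follows, charges are IAO charges and bond orders are Wiberg bond orders in the IAO basis, at B3LYP-D3(BJ)/def2-SVP on the data set's geometries. The calculation gives a bond order of 0.64 for C2-C9 at the transition state and a bond order of 0.64 for C9-C5. The two bonds at the bridging carbon show a bond order of 1.10 for C4-C5 and a bond order of 1.10 for C4-C2.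

B: How far has each changing bond come?

A: On each bond's share: C2-C9 stands at 61% of its change in bond order, and C9-C5 stands at 35% of its change in bond order. On the average: the two forming and breaking bonds have made 48% of their change in bond order on average.

B: Are the reacting carbons charged?

A: The calculation puts 0.09 e on C9, -0.16 e on C5 and -0.08 e on C2.

B: Now the energies. Under which convention?

A: For the energies, the level is B3LYP-D3/TZVP in the gas phase and the energies are given in electronic energy, unless something else is named; a barrier is counted from the reactant as the data set optimised it on its own. The energies are the RGD1 data set's own, at B3LYP-D3/TZVP; the set assigned the saddle point to this reaction with a trained classifier and reports no path followed from it at a DFT level; bond orders and charges are ours, at B3LYP-D3(BJ)/def2-SVP on the data set's geometries.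

B: How high is the barrier?

A: The calculation gives a barrier in electronic energy at B3LYP-D3/TZVP in the gas phase (above the reactant as the data set optimised it on its own) that comes to 65.7 kcal/mol.

B: And the balance between the two sides?

A: The calculation gives a reaction energy of -14.4 kcal/mol in electronic energy at B3LYP-D3/TZVP in the gas phase (between the molecules of the two sides, each as the data set optimised it on its own). For the way back it gives an 80.2 kcal/mol reverse barrier in electronic energy at B3LYP-D3/TZVP in the gas phase (above the product as the data set optimised it on its own).

B: Take the items one at a time. The forming bond?

A: On C2-C9: the blind forecast of 2.15 Å for C2-C9 at the transition state was 0.41 Å too long.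

B: The breaking bond?

A: On C9-C5: the forecast of 2.05 Å for C9-C5 was 0.29 Å too long.

B: The position of the transition state?

A: On that point, the blind forecast that the transition state would be central holds: the transition state is central.

B: And the barrier?

A: On the barrier, the blind forecast of 35.0 kcal/mol for the barrier in electronic energy at B3LYP-D3/TZVP in the gas phase (above the reactant as the data set optimised it on its own) was 30.7 kcal/mol too low.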